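Here is the step I mean: `C(NCc1ccc(nc1-c1cc(C)c(cc1)F)C(F)(F)F)([C@@H](C)c1[cH:9][cH:3][c:8](NS(=O)(=O)C)c(c1)F)=O.F[C:4](F)F>>c1(-c2cc(c(cc2)F)C)nc(ccc1CNC([C@H](C1[CH:9][C@@H:3]([C:4](F)(F)F)[C:8](NS(=O)(C)=O)=C(F)C=1)C)=O)C(F)(F)F`. How high is its barrier, and how long is C3-C4 in the transition state?

The forecaster pictured a strongly electrophilic radical attacking the ring carbon C3. It reasoned that the adduct would be a cyclohexadienyl radical, with the unpaired electron spread over C9, C8 and the ring carbon para to C3. The forecaster argued that a pyramidal, electron-poor radical would add readily even to simple arenes, at only a small cost for disrupting the ring. It expected a strong new bond, a clearly exothermic step and an early transition state.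

The forecaster judged that the ring substituents would have competing effects. The sulfonamide nitrogen on C8 should donate some lone-pair density, and the fluorine next to C8 should withdraw inductively. The alkyl substituent para to C8 should be mildly donating. Overall the ring should be about as reactive as benzene, or slightly more so.

The forecaster reasoned that a barrier counted from the separated species would exclude the entropy penalty and zero-point effects. It also expected weak dispersion and polar attraction between the large substrate and the radical to lower the saddle point. The forecaster concluded that the barrier should stay positive. It reasoned that the forming C3-C4 bond should remain long at an early transition state.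

Now read the drawn structures. In the reactants C3 is a ring carbon carrying hydrogen, bonded to C8 and C9, and C8 bears the sulfonamide nitrogen. In the product C3 also carries the trifluoromethyl group. C3-C4 forms, while C9-C3 and C3-C8 each drop to a single bond.

The step is an attack of a small carbon radical at a ring carbon of a six-membered aromatic ring.

Now for the energies: values are gas-phase electronic energy, counted from the separate molecules. The energies and coordinates were obtained with OrbMol v2, a neural network potential.

For this addition the computation returns a 2.4 kcal/mol barrier. The blind forecast of 3.5 kcal/mol for the barrier came out 1.1 kcal/mol too high. The step as a whole has a -22.8 kcal/mol reaction energy between the separated, relaxed molecules of both sides. One initial conformer lies behind the barrier.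

Next, the geometry. The ring bonds at C3 offer C9-C3 measuring 1.39 Å at the path's reactant end and C3-C8 measuring 1.39 Å at the start of the path. Beside them stand C9-C3 measuring 1.42 Å in the transition structure and C3-C8 measuring 1.41 Å at the transition state. Beside those stand C9-C3 measuring 1.50 Å at the end of the path and C3-C8 measuring 1.50 Å in the path's last minimum.

The new bond shows C3-C4 measuring 1.53 Å at the product end of the path, and beside that stands C3-C4 measuring 2.22 Å at the transition state. The guess of 2.35 Å for C3-C4 was 0.13 Å too long. The potential imitates ωB97M-V with def2-TZVPD. A fit to DFT on similar steps raised the energy of the separated reactants by four tenths of a kcal/mol.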